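Start with the ring as drawn in `C[n:6]1ccc(N)[cH:5]1`. It has five members, and its one nitrogen, N6, carries a methyl group. C5 is bonded directly to N6 and bears the hydrogen H5. On its other side C5 is joined to the ring carbon that holds the amino group. So the hydrogen that moves sits between the methylated nitrogen and the carbon with the amino group.

The step itself, `C[n:6]1ccc(N)[cH:5]1>>C[NH+:6]1C=CC(N)=[C-:5]1`, is a shift of that hydrogen to the neighbouring atom. C5-H5 breaks and N6-H5 forms. In the product `C[NH+:6]1[C-:5]=C(N)C=C1` the nitrogen has four bonds and is drawn with a positive charge, while C5 has given up its hydrogen and is drawn with a negative charge. At the saddle point the reacting atoms N6, C5 and H5 form a ring of three atoms.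

How high is the climb to that saddle point? And how does the number move when the same step is priced with another functional and another basis set? Before any energy the convention has to be clear: barriers are counted from the minimum at the reactant end of the path; unless something else is named they are given in electronic energy, in the gas phase, at B3LYP-D3(BJ)/def2-SVP. The geometries of the saddle point and of the minima on both sides come from that level, and the other levels are single points on them.

For the barriers, the calculation gives the following result: on the geometries optimised at B3LYP-D3(BJ)/def2-SVP, the saddle point's and those of the minima on both sides, the barrier in electronic energy above the minimum at the reactant end of the path in the gas phase comes to 87.7 kcal/mol at B3LYP/def2-SVP, 84.2 kcal/mol at M06-2X/def2-TZVP, 83.2 kcal/mol at ωB97M-V/def2-TZVP and 87.1 kcal/mol at B3LYP-D3(BJ)/def2-SVP.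

The reaction energies come next. At the geometry's own level the calculation gives a reaction energy of 77.9 kcal/mol in electronic energy between the minima at the two ends of the path at B3LYP-D3(BJ)/def2-SVP in the gas phase. With the dispersion term left out it gives a reaction energy of 78.7 kcal/mol in electronic energy between the minima at the two ends of the path at B3LYP/def2-SVP//B3LYP-D3(BJ)/def2-SVP in the gas phase. The next functional gives a reaction energy of 73.0 kcal/mol in electronic energy between the minima at the two ends of the path at M06-2X/def2-TZVP//B3LYP-D3(BJ)/def2-SVP in the gas phase. The remaining one gives a reaction energy of 71.6 kcal/mol in electronic energy between the minima at the two ends of the path at ωB97M-V/def2-TZVP//B3LYP-D3(BJ)/def2-SVP in the gas phase.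

Now the shifts of the barrier against the geometry's own level, in the same order. According to the calculation, going from B3LYP-D3(BJ)/def2-SVP to B3LYP/def2-SVP//B3LYP-D3(BJ)/def2-SVP, in electronic energy in the gas phase, moves the barrier, counted from the minimum at the reactant end of the path, by 0.5 kcal/mol, which counts as about the same. Next, going from B3LYP-D3(BJ)/def2-SVP to M06-2X/def2-TZVP//B3LYP-D3(BJ)/def2-SVP, in electronic energy in the gas phase, lowers the barrier, counted from the minimum at the reactant end of the path, by 2.9 kcal/mol. Finally, going from B3LYP-D3(BJ)/def2-SVP to ωB97M-V/def2-TZVP//B3LYP-D3(BJ)/def2-SVP, in electronic energy in the gas phase, lowers the barrier, counted from the minimum at the reactant end of the path, by 3.9 kcal/mol.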